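Which bonds change in `COC(=O)[c:5]1[n:7][n:11][cH:4][n:2][n:6]1.CO[C:8]#[C:3]C>>COC(=O)[C@:5]12[N:7]=[N:11][C@H:4]([N:2]=[N:6]1)[C:3](C)=[C:8]2OC`, and what sits at the reacting atoms?

As drawn, from left to right, this step is a Diels-Alder reaction of an azine with an alkyne.

Two bonds have to be made, C5-C8 and C4-C3, and the drawing has none that breaks outright; the remaining changes are changes of bond order. The azine is a six-membered ring that runs C5, N7, N11, C4, N2, N6, with its two carbons opposite each other and its nitrogens in two adjacent pairs. C5 bears a methyl ester group, attached through the ester carbon, and C4 bears a hydrogen. The alkyne has a methoxy group on C8, attached through oxygen, and a methyl group on C3. The new bond C5-C8 links the ester-bearing ring carbon to the methoxy-bearing alkyne carbon, and the new bond C4-C3 links the hydrogen-bearing ring carbon to the methyl-bearing alkyne carbon. In the ring, C5-N7, C5-N6, N11-C4 and N2-C4 each drop to a single bond, and N7-N11 and N6-N2 each rise to a double bond. C8-C3 drops from a triple bond to a double bond. The product is a bicycle with C5 and C4 as bridgeheads, each now carrying four single bonds, and with three two-atom bridges between them, of which the one through C8 and C3 is the carbon bridge.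

The two barriers are taken from the separated molecules; one level serves throughout, B3LYP-D3(BJ)/def2-SVP, for geometries and harmonic frequencies too; free energies are for ideal gases at 1 atm each, 298.15 K; in this class two molecules meet at the saddle point. A Gibbs free energy of activation adds to the electronic barrier the changes in zero-point energy, thermal enthalpy and, times minus the temperature, entropy. +16.5 kcal/mol: that is the correction of this step, whose barrier is 6.1 kcal/mol in electronic energy and 22.6 kcal/mol in free energy. Two molecules become one unit at the saddle point, so free motion turns into vibration: the entropy term alone comes to +16.0 kcal/mol. With 182 of the class's steps counted the median correction is +14.5 kcal/mol; four in five range from +12.5 kcal/mol to +16.4 kcal/mol; the step told here lies over that range. Once 14.5 kcal/mol was added, the electronic barrier came within the margin, 2.0 kcal/mol, of the barrier in free energy in at least four of five counted steps; estimate a further step likewise. The rule's answer for this step is 20.6 kcal/mol, the calculated barrier 22.6 kcal/mol; they part by 2.0 kcal/mol: inside the margin; the margin is the greater distance from the median to an end of the range, so a step past the end nearer the median may still fall inside it.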